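Which groups sit at the reacting atoms of `C=[C:4]([O:7]C)/[C:2](N)=[CH:3]\C>>C=[C:4]=[C:2](N)[C@H:3](C)[O:7]C`? C4 carries a methoxy group through O7 and a methylene end, C2 carries an amino group, and C3 carries a hydrogen and a methyl group. In this step a carbon-oxygen bond forms, a carbon-oxygen bond breaks, a carbon-carbon single bond becomes a double bond and a carbon-carbon double bond becomes a single bond; the steps of its class, steps that start from one molecule, taken from two public data sets and computed anew, all share this pattern of bonds between the same elements. The sorting looks at the changing bonds and at which of them share an atom, at nothing beyond in the molecule; the members hold up to 10 non-hydrogen atoms.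

What is the reactant? It is a conjugated diene with a chain of five carbons: the methylene carbon, C4, C2, C3 and a methyl carbon. One double bond joins the methylene carbon to C4, the other joins C2 to C3, and a single bond links C4 to C2. The C4 end is an enol ether, and the C2 end, with its amino group, is an enamine.

Which bonds change? O7 leaves C4 and binds to C3, with C2 lying between these two carbons: C4-O7 breaks and C3-O7 forms. C2-C3 drops to a single bond and C4-C2 rises to a double bond. At the saddle point C2, C3, O7 and C4 form a ring of four atoms.

What is new in the product? It is an allene: C4 now stands between two double bonds, one to the methylene carbon and the new one to C2. C3 now bears the methoxy group beside its hydrogen and its methyl group, and it is a stereocentre as drawn.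

On geometries from B3LYP-D3(BJ)/def2-SVP throughout: electronic energies in the gas phase, with barriers from the minimum at the reactant end of the path. From M06-2X/def2-TZVP to ωB97M-V/def2-TZVP this step's barrier goes from 83.7 kcal/mol to 80.6 kcal/mol: by -3.1 kcal/mol. Eight of ten of the 302 steps of its class computed alike show a move between -4.7 kcal/mol and -2.9 kcal/mol, with a median of -3.6 kcal/mol: this step lies inside that span. Take the barrier at M06-2X/def2-TZVP of a next step computed alike and add the median of its class; the barrier at ωB97M-V/def2-TZVP should lie within 1.1 kcal/mol of that: eight of ten or more of the counted steps lay inside. This step's own barriers, 83.7 kcal/mol at M06-2X/def2-TZVP and 80.6 kcal/mol at ωB97M-V/def2-TZVP, differ by 3.1 kcal/mol; with the median added the sum reads 80.1 kcal/mol and misses by 0.5 kcal/mol: within the allowance. The 302 steps counted include this step.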